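`N#C/[CH:2]=[CH:7]/[CH:4]=[CH:6]\[CH:5]=[CH2:8]`

A cyano group and one hydrogen sit on C2, and two hydrogens sit on C8, the two ends of the open chain in the reaction `N#C/[CH:2]=[CH:7]/[CH:4]=[CH:6]\[CH:5]=[CH2:8]>>N#C[C@H:2]1[CH2:8][CH:5]=[CH:6][CH:4]=[CH:7]1`. As drawn, from left to right, this step is a 6 pi electrocyclic ring closure. The reactant `[CH2:8]=[CH:5]/[CH:6]=[CH:4]\[CH:7]=[CH:2]\C#N` is an unbranched chain of six carbons, running C2, C7, C4, C6, C5, C8, with three double bonds in alternation: C7-C2, C6-C4 and C8-C5. The cyano group is the sole substituent on this chain. C7, C4, C6 and C5 each carry one hydrogen, and C8 is a methylene end. Next to C2 stands C7, and next to C8 stands C5. The double bond C6-C4 at the centre of the chain is drawn cis: C7 and C5 stand on the same side of it. The double bond C7-C2 is drawn trans, with the cyano group and C4 on opposite sides. The product `N#C[C@@H:2]1[CH:7]=[CH:4][CH:6]=[CH:5][CH2:8]1` is a six-membered carbon ring made up of C2, C8, C5, C6, C4 and C7. Its cyano group stands on C2, now a saturated ring carbon with four neighbours: the cyano carbon, a hydrogen, C7 and C8. C8 is now a ring methylene group between C2 and C5. One new bond forms, C8-C2, and none breaks. C8-C5 drops to a single bond, C6-C4 drops to a single bond, and C7-C2 drops to a single bond. C5-C6 rises to a double bond, and C4-C7 rises to a double bond. The carbon chain thus goes from three double bonds to two, and from no ring to one. In the product the double bonds C5-C6 and C4-C7 are joined through the single bond C6-C4. The cyano group stays on C2 throughout, its triple bond intact. No atom enters or leaves: reactant and product are isomers, each with seven carbons, seven hydrogens and one nitrogen. C2 is a stereocentre in the product, drawn as one configuration. Energies are electronic, at B3LYP-D3(BJ)/def2-SVP in the gas phase, counted from the minimum at the reactant end of the path; how far a bond has come means the share made of its change in Wiberg bond order between the path's two ends. 19.5 kcal/mol up to the saddle point, -20.2 kcal/mol from end to end of the path. The saddle point in numbers: C8-C2 2.27 Å (bond order 0.40). 40%: so far the forming bond has come at the saddle point; over 174 steps of the class, computed alike, the median is 40%, and the middle eight tenths run from 37% to 41%: this step lies at that median. Halved at the median of their reaction energies, -22.7 kcal/mol, these steps show a median of 41% at the saddle points of the more downhill half and of 39% in the other half: 2 points apart, the more downhill half the further along, but step by step the tie is weak (a correlation of -0.45 between reaction energy and progress; short of -0.50): in this class the two halves do not part clearly; this step is of the less downhill half. Its class beside two others computed alike, in the order of their median reaction energies; each gives that median and the median of how far the bonds have come at the saddle points: a Curtius rearrangement, 165 steps: -47.7 kcal/mol, 35%; this step's class, 174 steps: -22.7 kcal/mol, 40%; a loss of carbon monoxide from a furan-2,3-dione to an alpha-oxoketene, 158 steps: +18.8 kcal/mol, 69%. Within 3 points of the median of this step's class: there lie eight of ten or more of its steps, and so much a next step of the class has to allow for. At the more reliable ωB97M-V/def2-TZVP the median reaction energy for the Curtius rearrangement would be about -56 kcal/mol in place of -47.7 kcal/mol.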